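In `C[Si](C)(C)[C@H:5]1[C:3](=O)[CH:8]=[C:1]1Br>>C[Si](C)(C)/[CH:5]=[C:1](\Br)[CH:8]=[C:3]=O`, a trimethylsilyl group and one hydrogen sit on C5, a bromine sits on C1, one hydrogen sits on C8, and a carbonyl oxygen sits on C3. The step drawn here, read from left to right, is an electrocyclic ring opening of a cyclobutenone to a vinylketene. The reactant is a four-membered ring in which C5 is bonded to both C1 and C3, and C8 carries the ring's double bond to C1. As drawn, C5 is the stereocentre of the reactant. The bond that breaks is C3-C5, between the carbonyl carbon and the carbon bearing silicon. C3-C8 rises to a double bond, and C3 in the product has two double bonds, one to oxygen and one to C8: it is the ketene carbon at the end of an open chain. C8-C1 drops to a single bond. C1-C5 rises to a double bond, drawn with the trimethylsilyl group and the bromine cis to each other. C5 in the product is an alkene carbon, and the stereocentre of the reactant is gone. A barrier is counted from the reactant at its lowest located minimum; the barriers told here are electronic energies, all at B3LYP-D3(BJ)/def2-SVP; nothing was optimised in a solvent model: the gas-phase geometries are kept, and the energy in such a model is computed on them as they are. This step has a barrier of 22.5 kcal/mol in the gas phase and one of 24.0 kcal/mol in a conductor-like polarizable continuum model of acetonitrile; the shift with the change of medium is +1.5 kcal/mol. With 919 steps of this class counted, the same change of medium shifts the barrier by +1.4 kcal/mol in the median, and by +0.4 kcal/mol to +2.1 kcal/mol in eight of ten; this step is one of the counted; it lies within that span. As for a further step of this class, add 1.4 kcal/mol to its barrier in the gas phase to estimate the one in the conductor-like model of acetonitrile; the margin on that is 1.0 kcal/mol (so far does the span reach from its median); the margin tells how well the one medium's barrier can stand in for the other's, nothing on the continuum model's accuracy; with 1.0 kcal/mol of margin on 1.4 kcal/mol, eight cases of ten share the sign of the shift, while its size runs from +0.4 kcal/mol to +2.1 kcal/mol. Worked through for this step, 22.5 kcal/mol plus 1.4 kcal/mol equals 23.9 kcal/mol, and the calculation in the conductor-like model of acetonitrile has 24.0 kcal/mol; the gap, 0.1 kcal/mol, lies inside the margin; had nothing been added, 1.5 kcal/mol would lie between the two.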